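In the nitrile imine `C[N-:8][N+:7]#[C:3]C(F)(F)F`, a methyl group sits on N8 and a trifluoromethyl group on C3, with N7 between them; in propyne `C[C:4]#[CH:5]`, C4 carries a methyl group and C5 a hydrogen. The two molecules combine to `C[n:8]1[n:7][c:3](C(F)(F)F)[cH:5][c:4]1C`. As drawn, from left to right, this step is a 1,3-dipolar cycloaddition of a nitrile imine to an alkyne. N8 carries the negative formal charge of the reactant and N7 the positive one, and the product is drawn with neither. C3 is bonded to N7 by a triple bond, and C5 is bonded to C4 by the triple bond of the alkyne. Two new bonds appear on the product side: C3-C5 joins the carbon bearing the trifluoromethyl group to the alkyne carbon bearing the hydrogen, and N8-C4 joins the nitrogen bearing a methyl group to the alkyne carbon bearing the other. No bond is lost as drawn. The product is a pyrazole, a ring of five atoms in the sequence N8, N7, C3, C5, C4. C3-N7 and C5-C4 are ring bonds there and no longer triple. The two methyl groups stand on neighbouring ring atoms, N8 and C4; the trifluoromethyl group stands on C3, between N7 and C5. Reaction energies are differences between the separate, relaxed molecules of the two sides; the comparison is of electronic energies in the gas phase; both levels are run on one set of geometries, from B3LYP-D3(BJ)/def2-SVP. From B3LYP-D3(BJ)/def2-SVP to B3LYP-D3(BJ)/def2-TZVP this step's reaction energy goes from -116.6 kcal/mol to -107.6 kcal/mol: a shift of +9.0 kcal/mol. Among the 384 steps counted for this class, the same change of level shifts the reaction energy by +8.7 kcal/mol in the median, by +7.9 kcal/mol to +10.2 kcal/mol in eight of ten; this step, one of those counted, lies inside that span. Given a further step of the class, the class's rule gives its reaction energy at B3LYP-D3(BJ)/def2-TZVP as the one at B3LYP-D3(BJ)/def2-SVP plus 8.7 kcal/mol, with a margin of 1.5 kcal/mol, as far as that span reaches from the median; it is the shift's spread that the margin measures: how near either level comes to the true value is another matter. Applied to this step, the rule turns -116.6 kcal/mol into -107.9 kcal/mol (plus 8.7 kcal/mol), against -107.6 kcal/mol at B3LYP-D3(BJ)/def2-TZVP; the difference, 0.3 kcal/mol, is inside the margin.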